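On the board we have `[C:3](c1c(cccc1)OC[C@H](CNC(C)C)O)(=[CH2:4])n1ccc(=O)cc1.[C:9](C)(C)C>>O(C[C@@H](O)CNC(C)C)c1ccccc1[C:3]([CH2:4][C:9](C)(C)C)n1ccc(cc1)=O`. One bond has to be made, C4-C9, and nothing has to be broken outright, while C4-C3 becomes single. In kind, the step is an attack of a carbon radical on the methylene end of a vinyl arene.

Let us look at what sits on these atoms. C9 is the radical carbon and carries three methyl groups. C4 is a methylene carbon with two hydrogens. C3, the other alkene carbon, carries a benzene ring and the nitrogen of a second ring, which has a carbonyl group. Next to the position that holds C3, the benzene ring bears an ether oxygen, and the side chain on that oxygen holds a hydroxyl group and an isopropylamino group. In the product C3 is the radical carbon, bonded to C4, to the benzene ring and to that nitrogen.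

What is the separation of C4 and C9 at the saddle point, and how much has C4-C3 stretched there? The calculation gives us C4-C9 at 2.30 Å at the transition state, alongside C4-C3 at 1.36 Å at the saddle point. For comparison we write up C4-C3 at 1.33 Å at the reactant end and C4-C3 at 1.50 Å at the product end. For the new bond the optimised structure shows C4-C9 of length 1.55 Å at the path's end.

How high is the climb? For the energies, numbers mean gas-phase free energy (low modes after Grimme, at 298 K and 1 atm), counted from the complex of both partners. The source of coordinates and energies is a neural network potential, OrbMol v2. The step comes out with a 9.2 kcal/mol barrier. And the product side? There we write down a reaction energy of -18.0 kcal/mol from the first minimum to the last. Just one starting arrangement and conformer of the partners was followed. The potential was trained to match ωB97M-V in def2-TZVPD.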